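`COC(=O)[CH:6]=[C:1](C)C.C[C:5](=[O:9])[O:4][OH:8]>>COC(=O)[C@@H:6]1[C:1](C)(C)[O:8]1.C[C:5]([OH:9])=[O:4]`

`CC(=O)O[CH:6]=[C:1](C)C.C[C:5](=[O:9])[O:4][OH:8]>>CC(=O)O[C@@H:6]1[C:1](C)(C)[O:8]1.C[C:5]([OH:9])=[O:4]`

Read from left to right, both reactions drawn here are of one class: each is an epoxidation of an alkene by a peracid (the Prilezhaev reaction).

The methoxycarbonyl member and the acetoxy member share their oxidant, peracetic acid, and the core of their alkene: C1 carries two methyl groups and is double-bonded to C6, which carries one hydrogen. In the peracid, the carbonyl carbon C5 holds the doubly bonded O9 and is joined through O4 to O8, and O8 carries the hydrogen H8. In both reactions O8 passes from the peracid to the alkene. The bonds C6-O8, C1-O8 and H8-O9 form; the bonds O8-H8 and O8-O4 break. C6-C1 drops to a single bond, O4-C5 rises to a double bond, and C5-O9 drops to a single bond.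

The one group that is changed stands on C6, an atom that forms a new bond to O8. In the methoxycarbonyl member it is a methoxycarbonyl group, joined to C6 through its carbonyl carbon, so the alkene is an unsaturated methyl ester. In the acetoxy member it is an acetoxy group, joined to C6 through its ester oxygen, so the alkene is an enol acetate. The products are acetic acid, with the former H8 on O9, and an epoxide in which O8 bridges C1 and C6. The epoxide ring is three-membered.

Two barriers that lie 1.0 kcal/mol or less apart count as too close to call; the kind of energy and the medium stay the same throughout: electronic energy, in the gas phase; the geometries come from B3LYP-D3(BJ)/def2-SVP for both levels; both members' barriers are counted from the separated molecules.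

At M06-2X/def2-TZVP one finds a barrier of 28.8 kcal/mol for the methoxycarbonyl member and of 24.7 kcal/mol for the acetoxy member: the two lie 4.1 kcal/mol apart, and the acetoxy member has the lower barrier.

At ωB97M-V/def2-TZVP the calculation gives 24.2 kcal/mol for the methoxycarbonyl member and 20.3 kcal/mol for the acetoxy member; the gap is 3.9 kcal/mol, and the lower barrier is the acetoxy member's.

Going from M06-2X/def2-TZVP to ωB97M-V/def2-TZVP, the barrier of the methoxycarbonyl member moves by -4.6 kcal/mol, that of the acetoxy member by -4.4 kcal/mol; with its sign, as the acetoxy member's barrier less the methoxycarbonyl member's, the gap reads -4.1 kcal/mol and then -3.9 kcal/mol: a move of 0.2 kcal/mol.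

Taking the counted pairs of the class together, 570 pairs of 412 reactions, 4.1 kcal/mol is the median size of a barrier's move and 0.2 kcal/mol that of a gap's; eight of ten gaps move by 0.5 kcal/mol or less; among the 443 pairs with a called gap at M06-2X/def2-TZVP the order is the same at ωB97M-V/def2-TZVP for 422, the other way round for none and too close to call for 21; this pair is among those counted.

Turning to a further pair of the class, the gap at ωB97M-V/def2-TZVP is estimated as the gap at M06-2X/def2-TZVP, plus or minus 0.5 kcal/mol in eight cases of ten; against a gap's 0.2 kcal/mol, a barrier's own median move is 4.1 kcal/mol: twice as much or more; none of these numbers says how accurate either level is.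

Worked on this pair: a move of 0.2 kcal/mol, within the 0.5 kcal/mol that eight of ten keep; the order of the two holds, with the acetoxy member the lower at M06-2X/def2-TZVP as at ωB97M-V/def2-TZVP.

How often such an estimate holds was counted on some computed cases of the class; for further cases it may hold less often.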